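`C=[CH:5][C:2](C)(C#N)[CH2:1][O:4]C`

A: How high is the barrier when this cyano-bearing ether comes apart into two alkenes, and what margin should I keep for a further step of the same kind?

B: The bonds change in a ring of four atoms at the saddle point, C5, C2, C1 and O4, and the reaction as drawn is `C=[CH:5][C:2](C)(C#N)[CH2:1][O:4]C>>C[C:2](C#N)=[CH2:1].C=[CH:5][O:4]C`. A carbon-oxygen bond forms, a carbon-carbon bond breaks, a carbon-oxygen bond breaks and a carbon-carbon single bond becomes a double bond: this step and the other members of its class, steps that start from one molecule, taken from two public data sets and computed anew, share this pattern of bonds. Membership goes by the changing bonds and by which of them share an atom, not by what else the molecule bears; the largest member has 10 non-hydrogen atoms. The reactant is an open chain built round C2. Four groups sit on C2: a methyl group, a cyano group, a vinyl group attached through its inner carbon C5, and the methylene carbon C1. C1 carries two hydrogens and the oxygen O4, and O4 carries a methyl group. C5 and O4 stand three bonds apart in the reactant, along the path through C2 and C1. The new bond C5-O4 forms between the vinyl carbon and the oxygen. C5-C2 breaks, and O4-C1 breaks in the same step. C2-C1 rises to a double bond. Two molecules result. One is methacrylonitrile, whose new double bond runs from C2, bearing its methyl and cyano groups, to C1, now a methylene end. The other is methyl vinyl ether, in which C5 now bears the methoxy oxygen O4. In this class one molecule passes through the saddle point; its barriers here are measured from the minimum at the reactant end of the path, at B3LYP-D3(BJ)/def2-SVP, gas phase, on that level's own geometries and harmonic frequencies. Zero-point energy is what a molecule's vibrations keep at absolute zero; a barrier takes in its change from starting point to saddle point. In electronic energy the barrier is 77.6 kcal/mol, with zero-point energy 74.8 kcal/mol: this step's correction comes to -2.8 kcal/mol. In the 325 steps counted for this class the median correction is -3.1 kcal/mol, four in five from -4.3 kcal/mol to -2.0 kcal/mol; this step's correction lies inside that range. With 3.1 kcal/mol taken off, the electronic barrier met the barrier with zero-point energy within 1.2 kcal/mol in at least four of five counted steps; the same serves for a further step of the class. Here: 77.6 kcal/mol less 3.1 kcal/mol leaves 74.5 kcal/mol, against 74.8 kcal/mol computed: 0.3 kcal/mol apart, inside the margin.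

How often such an estimate holds was counted on some computed cases of the class; for further cases it may hold less often.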